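The bonds to be made and broken are named by the atom labels of the reaction as drawn: `CCCc1ccc[n:5]c1.C[C:9](=[O:3])[O:6][OH:1]>>CCCc1ccc[n+:5]([O-:1])c1.C[C:9]([OH:3])=[O:6]`. The step drawn here, read from left to right, is an oxidation of a pyridine at nitrogen to its N-oxide by a peracid. Two bonds are new on the product side, N5-O1 and H1-O3, and two are gone, O1-H1 and O1-O6. On the left stand two molecules. One is a pyridine ring of six atoms with N5 as its nitrogen and a propyl chain on a ring carbon that is separated from N5 by one further ring carbon. The other is peracetic acid, in which C9 bears a methyl group, a double bond to O3 and a single bond to O6, and O6 is joined to O1, which carries H1. On the right, N5 bears O1 and a formal positive charge, and O1 has a formal negative charge and N5 as its sole partner. O1 passes from O6 to N5, and H1 passes from O1 to O3. The other product is acetic acid: C9-O3 drops to a single bond, with O3 now carrying the former H1, and O6-C9 rises to a double bond. O6, joined to two atoms on the left, ends with C9 as its sole partner. Electronic energies in the gas phase are used throughout; each reaction energy is taken between the separate, relaxed molecules of the two sides; one set of geometries, optimised at B3LYP-D3(BJ)/def2-SVP, serves both levels. The reaction energy of this step is -26.1 kcal/mol at B3LYP-D3(BJ)/def2-SVP, -22.2 kcal/mol at ωB97M-V/def2-TZVP; the shift is +3.9 kcal/mol. In this class, with 58 steps counted, the shift has its median at +4.1 kcal/mol; +3.8 kcal/mol to +5.0 kcal/mol holds eight of ten; among those counted, this step lies inside that span. With a further step of this class in hand, the class's rule gives its reaction energy at ωB97M-V/def2-TZVP as the one at B3LYP-D3(BJ)/def2-SVP plus 4.1 kcal/mol, allowing 0.9 kcal/mol, as far as that span reaches from the median; the margin tells how well the one level can stand in for the other in this class, not how accurate either is. For this step the rule yields -26.1 kcal/mol plus 4.1 kcal/mol, that is -22.0 kcal/mol; at ωB97M-V/def2-TZVP the calculation gives -22.2 kcal/mol, 0.2 kcal/mol away, inside the margin.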